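Look first at what the four paths share. They all start from the same two molecules: the diene `CC[C:1]([CH:5]=[CH2:8])=[CH2:2]` and its partner `O=C[C:7](Br)=[CH2:9]`. In the diene, C1 carries the ethyl group and is bonded to C2, a methylene end, and to C5, whose double bond runs to C8, the other methylene end. In the partner, C7 carries the bromine and the formyl group, and its double bond runs to C9, a methylene end. What has to happen in every case? Two new bonds form, one at each end of the diene, and C5-C1 rises to a double bond. C1-C2 and C8-C5 drop to single bonds, and the bond between C7 and C9 does too. At every transition state the reacting atoms form a ring of six atoms, with the diene s-cis.

Where do the paths part? On the meta paths, C8-C9 and C2-C7 form, and the product is `CC[C:1]1=[CH:5][CH2:8][CH2:9][C@:7](Br)(C=O)[CH2:2]1`. On the para paths the partner's ends swap: C8-C7 and C2-C9 form, with `CCC1=CC[C@](Br)(C=O)CC1` drawn on the endo path and `CCC1=CC[C@@](Br)(C=O)CC1` on the exo path (these are mirror images, and each path gives both equally). That gives you four names: exo meta, endo meta, endo para and exo para. How far have the new bonds come at each transition state? How high is each barrier? Can you name one path ahead of the others?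

Begin with the bonds, and with what the measures mean: charges are IAO charges and bond orders are Wiberg bond orders in the IAO basis, at B3LYP-D3(BJ)/def2-SVP. In the calculation, on average the two forming bonds stand at 34% of their change in bond order at the transition state of the exo meta path, and on average the two forming bonds stand at 33% of their change in bond order at the transition state of the endo meta path. Turning to the para side, on average the two forming bonds stand at 31% of their change in bond order at the transition state of the endo para path, and on average the two forming bonds stand at 32% of their change in bond order at the transition state of the exo para path.

Now the energies: the level is ωB97M-V/def2-TZVP//B3LYP-D3(BJ)/def2-SVP in the gas phase and the energies are given in electronic energy, unless something else is named; a barrier is counted from the separated molecules. All four paths start from the same zero, and the computed order runs like this: in rising order of the barrier in electronic energy above the separated molecules at ωB97M-V/def2-TZVP//B3LYP-D3(BJ)/def2-SVP in the gas phase: the endo para path, 14.1 kcal/mol, and the endo meta path, 14.4 kcal/mol, about the same; the exo para path, 15.8 kcal/mol, and the exo meta path, 16.2 kcal/mol, about the same.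

Take the endo pair: the barrier in electronic energy above the separated molecules at ωB97M-V/def2-TZVP//B3LYP-D3(BJ)/def2-SVP in the gas phase of the endo para path and that of the endo meta path lie 0.3 kcal/mol apart, which counts as about the same. Can you name a winner between those two? The endo para path and the endo meta path lie too close to name a winner. Now the para pair: the barrier in electronic energy above the separated molecules at ωB97M-V/def2-TZVP//B3LYP-D3(BJ)/def2-SVP in the gas phase of the exo para path lies 1.7 kcal/mol above that of the endo para path. Across the fork, the barrier in electronic energy above the separated molecules at ωB97M-V/def2-TZVP//B3LYP-D3(BJ)/def2-SVP in the gas phase of the exo meta path lies 2.1 kcal/mol above that of the endo para path.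

What sets the transition states apart? Start with how evenly the two new bonds share the work: in rising order of the synchronicity at the transition state: the exo para path, 0.50, and the endo meta path, 0.51, and the endo para path, 0.51, about the same; the exo meta path, 0.58. Which bond has come further on each meta path? C8-C9 is further along than C2-C7 at the transition state of the exo meta path, and at the transition state of the endo meta path, C2-C7 is less advanced than C8-C9. And on the para paths? At the transition state of the endo para path, C8-C7 is less advanced than C2-C9, and at the transition state of the exo para path, C2-C9 is further along than C8-C7. Where do these structures stand along the way? The transition state is early in all four paths.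

What charge do the partner's two reacting carbons carry? The endo meta path has -0.24 e on C9 at the transition state of the endo meta path and -0.13 e on C7. The endo para path has -0.13 e on C7 at the transition state of the endo para path and -0.23 e on C9.

And the whole reaction, from the separated molecules to each product? Here is the computed order: in rising order of the reaction energy in electronic energy between the separate, relaxed molecules of the two sides at ωB97M-V/def2-TZVP//B3LYP-D3(BJ)/def2-SVP in the gas phase: the endo para path, -50.1 kcal/mol, and the exo para path, -50.1 kcal/mol, and the endo meta path, -50.0 kcal/mol, and the exo meta path, -50.0 kcal/mol, about the same.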